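In `C[c:5]1[n:2][n:1][cH:10][n:7][n:11]1.CC[C:3](C)=[CH2:6]>>CC[C@@:3]1(C)[C@:5]2(C)[N:2]=[N:1][C@@H:10]([N:7]=[N:11]2)[CH2:6]1`, the two bonds to be made are C5-C3 and C10-C6.

The step drawn here, read from left to right, is a Diels-Alder reaction of an azine with an alkene.

What are the two partners? The azine `C[c:5]1[n:2][n:1][cH:10][n:7][n:11]1` is a six-membered ring of four nitrogens and two carbons, a tetrazine. Its two carbons, C5 and C10, stand opposite each other across the ring, and its nitrogens form two adjacent pairs, N2 with N1 and N11 with N7. The alkene `[CH2:6]=[C:3](C)CC` has its double bond between C3 and C6, at the end of its carbon chain.

What do the reacting atoms bear? C5 carries a methyl group and sits between N2 and N11. C10 carries a hydrogen and sits between N1 and N7. C3 carries a methyl group and an ethyl group, and C6 is a methylene end with two hydrogens. So the methyl-bearing ring carbon C5 is joined to the alkene carbon with two alkyl groups, and the hydrogen-bearing ring carbon C10 is joined to the methylene end.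

Does anything break outright? As drawn, no bond is lost entirely, and no atom leaves in this step. C3-C6 drops to a single bond. C5-N2, C5-N11, N1-C10 and N7-C10 each drop to a single bond as well. N2-N1 and N11-N7 each rise to a double bond.

What stands at the end of the step? The product `CC[C@:3]1(C)[CH2:6][C@H:10]2[N:1]=[N:2][C@:5]1(C)[N:11]=[N:7]2` has C5 and C10 as its two bridgeheads, linked by three bridges of two atoms each: N2 and N1, N11 and N7, C3 and C6. Each pair of bridges closes a six-membered ring. C5 now carries its methyl group, both nitrogens and C3. C3 carries its methyl group, its ethyl group, C5 and C6. C10 keeps its hydrogen and gains C6 as a neighbour.

How far along its path, then, does the saddle point of this step lie?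

At B3LYP-D3(BJ)/def2-SVP in the gas phase: electronic energies, counted from the complex of the two partners; a bond's progress is the share made of its change in Wiberg bond order between the path's two ends. 16.8 kcal/mol is the barrier, -12.8 kcal/mol the reaction energy. The saddle point in numbers: C5-C3 2.38 Å (bond order 0.27) and C10-C6 2.00 Å (bond order 0.45).

The 210 steps of its class, computed alike, have a median of 42% for how far the two forming bonds have come at the saddle point, and eight of ten lie between 39% and 44%; here it is 38% on the mean: this step lies at the lower edge of that span, within a point of its end. Up to a reaction energy of -7.0 kcal/mol, their median, these steps make up the more downhill half, with saddle points at a median of 41%; the other half at 43%: in this class the bonds have come less far at the saddle points of the more downhill steps; this step is of the more downhill half. Three classes computed alike, in the order of their median reaction energies, each with that median and with the median of how far the bonds have come at its saddle points: a 1,3-dipolar cycloaddition of an azomethine ylide to an alkene, 258 steps: -43.0 kcal/mol, 27%; a six-electron ring closure of a dienylketene to a cyclohexa-2,4-dienone, 94 steps: -28.2 kcal/mol, 28%; this step's class, 210 steps: -7.0 kcal/mol, 42%. On a next step of this step's class allow for 3 points to either side of the class's median: eight of ten or more of its steps lie within that; less far the more downhill that next step is. For steps of this kind the more reliable ωB97M-V/def2-TZVP puts the reaction energy about 6 kcal/mol lower than B3LYP-D3(BJ)/def2-SVP does, which would make it about -19 kcal/mol for this step. At ωB97M-V/def2-TZVP the median reaction energy for this step's class would be about -13 kcal/mol in place of -7.0 kcal/mol. At ωB97M-V/def2-TZVP the median reaction energy for the 1,3-dipolar cycloaddition of an azomethine ylide to an alkene would be about -52 kcal/mol in place of -43.0 kcal/mol.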